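Two molecules can meet here in four ways, and all four paths start from the same structures. The diene is `CC(C)(C)[C:6]1=[CH:4]C[CH:5]=[CH:2]1`, a ring of five carbon atoms with a tert-butyl group on C6, one double bond between C6 and C4, another between C5 and C2, and a methylene carbon between C4 and C5. Its partner is the aldehyde `FC(F)[CH:1]=[O:8]`, which carries a difluoromethyl group on C1, with O8 doubly bonded to that carbon.

The diene offers two ends, C4 and C5, and the aldehyde offers two atoms, C1 and O8. These can pair in two ways, and this is the first branch of the fork. The para paths are drawn for the endo case as `CC(C)(C)[C:6]1=[CH:4]C[CH:5]=[CH:2]1.FC(F)[CH:1]=[O:8]>>CC(C)(C)[C:6]1=[CH:2][C@@H:5]2C[C@H:4]1[O:8][C@@H:1]2C(F)F`: C5-C1 forms and C4-O8 forms. The meta paths are drawn for the exo case as `CC(C)(C)[C:6]1=[CH:4]C[CH:5]=[CH:2]1.FC(F)[CH:1]=[O:8]>>CC(C)(C)[C:6]1=[CH:2][C@H:5]2C[C@@H:4]1[C@H:1](C(F)F)[O:8]2`: C4-C1 forms and C5-O8 forms. In each case C2-C6 rises to a double bond, and the other three bonds of the reacting system, C5-C2, C6-C4 and C1-O8, each drops to a single bond.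

The second branch carries a name, endo or exo, and leaves the new bonds as they are. Within the para pairing, the two products are `CC(C)(C)[C:6]1=[CH:2][C@@H:5]2C[C@H:4]1[O:8][C@@H:1]2C(F)F` for endo and `CC(C)(C)[C:6]1=[CH:2][C@@H:5]2C[C@H:4]1[O:8][C@H:1]2C(F)F` for exo, and they differ in the configuration at C1. The meta pairing gives `CC(C)(C)C1=C[C@H]2C[C@@H]1[C@@H](C(F)F)O2` for endo and `CC(C)(C)C1=C[C@H]2C[C@@H]1[C@H](C(F)F)O2` for exo, with the same kind of difference. On all four paths the reacting atoms form a ring of six atoms at the transition state.

Three questions are open. How far has each new bond come at each transition state? How high is each barrier? And what separates the four transition states from one another?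

Take the bonds, path by path, and note that by bond order is meant the Wiberg bond order in the IAO basis, by charge the IAO charge, at B3LYP-D3(BJ)/def2-SVP. On the endo para path, C5-C1 stands at 53% of its change in bond order at the transition state of the endo para path, and C4-O8 stands at 31% of its change in bond order. The exo para path makes the same pair of bonds: C5-C1 stands at 53% of its change in bond order at the transition state of the exo para path, and C4-O8 stands at 31% of its change in bond order. The meta pairing brings the other two bonds into view. For exo, C4-C1 stands at 55% of its change in bond order at the transition state of the exo meta path, and C5-O8 stands at 30% of its change in bond order. For endo, C4-C1 stands at 52% of its change in bond order at the transition state of the endo meta path, and C5-O8 stands at 32% of its change in bond order.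

Now the heights of the four paths. In what comes next, unless something else is named, barriers are counted from the separated molecules and given in electronic energy, in the gas phase, at ωB97M-V/def2-TZVP//B3LYP-D3(BJ)/def2-SVP. Set side by side, in rising order of the barrier in electronic energy above the separated molecules at ωB97M-V/def2-TZVP//B3LYP-D3(BJ)/def2-SVP in the gas phase: the endo para path, 12.3 kcal/mol, and the exo meta path, 12.9 kcal/mol, and the endo meta path, 13.2 kcal/mol, about the same; the exo para path, 14.3 kcal/mol. One pair in this row deserves a closer look: the barrier in electronic energy above the separated molecules at ωB97M-V/def2-TZVP//B3LYP-D3(BJ)/def2-SVP in the gas phase of the endo para path and that of the exo meta path lie 0.6 kcal/mol apart, which counts as about the same. For that pair, the endo para path and the exo meta path lie too close to name a winner. Staying with the para pairing and changing the name from endo to exo, the barrier in electronic energy above the separated molecules at ωB97M-V/def2-TZVP//B3LYP-D3(BJ)/def2-SVP in the gas phase of the exo para path lies 2.0 kcal/mol above that of the endo para path. Keeping the name endo and changing the pairing, the barrier in electronic energy above the separated molecules at ωB97M-V/def2-TZVP//B3LYP-D3(BJ)/def2-SVP in the gas phase of the endo meta path and that of the endo para path lie 0.9 kcal/mol apart, which counts as about the same. Over all four paths the calculation spans a range of 2.0 kcal/mol between the lowest and the highest value of the barrier in electronic energy above the separated molecules at ωB97M-V/def2-TZVP//B3LYP-D3(BJ)/def2-SVP in the gas phase in the series.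

What sets the transition states apart? Start with the two new bonds on each path, and ask which of them has come further. In the para pairing, C5-C1 is further along than C4-O8 at the transition state of the endo para path, and C5-C1 is further along than C4-O8 at the transition state of the exo para path. In the meta pairing, C4-C1 is further along than C5-O8 at the transition state of the exo meta path, and at the transition state of the endo meta path, C4-C1 is further along than C5-O8. And where on its path does each transition state stand? Here the answer is brief: the transition state is central in all four paths.

How is charge shared among the reacting atoms of the pair named above? The diene ends of the first of the two carry -0.13 e on C5 at the transition state of the endo para path and -0.01 e on C4, and the aldehyde atoms carry 0.12 e on C1 and -0.48 e on O8. Its partner in the pair shows -0.15 e on C4 at the transition state of the exo meta path and 0.00 e on C5, with 0.13 e on C1 and -0.49 e on O8 on the aldehyde atoms.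

Beyond the transition states lie the four products. The calculation shows a reaction energy on the endo para path of -20.7 kcal/mol in electronic energy between the separate, relaxed molecules of the two sides at ωB97M-V/def2-TZVP//B3LYP-D3(BJ)/def2-SVP in the gas phase. Next comes a reaction energy on the exo para path of -20.1 kcal/mol in electronic energy between the separate, relaxed molecules of the two sides at ωB97M-V/def2-TZVP//B3LYP-D3(BJ)/def2-SVP in the gas phase. Then come a reaction energy on the exo meta path of -20.5 kcal/mol in electronic energy between the separate, relaxed molecules of the two sides at ωB97M-V/def2-TZVP//B3LYP-D3(BJ)/def2-SVP in the gas phase and a reaction energy on the endo meta path of -19.6 kcal/mol in electronic energy between the separate, relaxed molecules of the two sides at ωB97M-V/def2-TZVP//B3LYP-D3(BJ)/def2-SVP in the gas phase.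

And the barriers at the level of the optimised structures themselves? For the para pairing there is a barrier of 7.5 kcal/mol in electronic energy above the separated molecules at B3LYP-D3(BJ)/def2-SVP in the gas phase on the endo para path, and beside it stands a barrier of 9.4 kcal/mol in electronic energy above the separated molecules at B3LYP-D3(BJ)/def2-SVP in the gas phase on the exo para path. For the meta pairing there is a barrier of 8.4 kcal/mol in electronic energy above the separated molecules at B3LYP-D3(BJ)/def2-SVP in the gas phase on the exo meta path, and beside it stands a barrier of 8.0 kcal/mol in electronic energy above the separated molecules at B3LYP-D3(BJ)/def2-SVP in the gas phase on the endo meta path.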